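I start with what is drawn: `c1(c(oc(n1)-c1ccccc1)C)CCOc1cc2c(cc1)[C@@H](CC2)[CH:3]CC(F)(F)F.O=C(OC)[CH:2]=[CH2:8]>>O=C(OC)[CH:2][CH2:8][C@H:3](CC(F)(F)F)[C@@H]1CCc2cc(OCCc3c(C)oc(n3)-c3ccccc3)ccc21`. C3 bears one hydrogen, a methylene carrying the trifluoromethyl group, and a ring carbon. That ring has five members and is fused to a benzene ring. C3 has three neighbours only, so I read it as the radical centre. In the methyl acrylate, C8 is the bare methylene end of the double bond. C2 bears one hydrogen and the ester group.

What must change? The new bond is C3-C8. C8-C2 drops to a single bond, and C2 bears the radical in the product.

The step is an attack of a carbon radical on an alkene that carries an acceptor group.

The forecaster reasoned that trading a pi bond for a stronger sigma bond should release energy. The forecaster expected an early transition state with a long forming bond. It reasoned that the trifluoromethyl group should weaken the polar help and raise the barrier slightly. The forecaster thought that the ring at C3 should hamper the approach and add a little more. It assumed that contacts between the two partners would have to loosen, which should add to the climb.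

Now I commit to the forming bond. How long is it at the transition state? The optimised structure has C3-C8 measuring 2.31 Å in the transition state. The forecast of 2.30 Å for C3-C8 turned out 0.01 Å too short.

The alkene bond comes next. I line up three pictures: C8-C2 measuring 1.32 Å at the reactant end of the path, C8-C2 measuring 1.35 Å at the saddle and C8-C2 measuring 1.48 Å at the product end. For the new bond I note C3-C8 measuring 1.55 Å at the end of the path.

Now I need the energy. Here the zero is the complex of both partners, in gas-phase free energy (298 K, 1 atm, low modes treated after Grimme). The source of both geometries and energies is the neural network potential OrbMol v2.

How high is the climb? The calculation arrives at a barrier that comes to 6.1 kcal/mol. On the height, the blind guess of 9.5 kcal/mol for the barrier was 3.4 kcal/mol too high. Just one starting arrangement and conformer of the partners was followed.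

Where does the step finish? I come to a reaction energy of -22.7 kcal/mol between the two end minima. The potential was trained to match ωB97M-V with def2-TZVPD.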